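`COC[N:9]=[N+:7]=[N-:4].C[C:6](C=O)=[CH2:1]>>COC[N:9]1[N:7]=[N:4][CH2:1][C@:6]1(C)C=O`

`COC[N:9]=[N+:7]=[N-:4].CS(=O)(=O)[C:6](C)=[CH2:1]>>COC[N:9]1[N:7]=[N:4][CH2:1][C@:6]1(C)S(C)(=O)=O`

The pair shown is made of two reactions of a single class: each time, from left to right as drawn, a 1,3-dipolar cycloaddition of an azide to an alkene.

A single group differs between the two drawings: where the formyl member has a formyl group, the methylsulfonyl member has a methylsulfonyl group. On the left-hand side of each reaction stand two separate molecules. One is methoxymethyl azide, a chain of three nitrogen atoms in which N9 carries the methoxymethyl group, N7 a formal positive charge and N4 a formal negative charge. The other is an alkene with a terminal methylene carbon, C1, double-bonded to C6, and C6 carries a methyl group and the varied group. On the right-hand side stands one molecule with a five-membered ring, running N9, N7, N4, C1, C6 and back to N9, and it has no formal charges. In both members, the new bonds are N9-C6 and N4-C1. No bond is gone from the drawing. N9-N7 drops to a single bond, and so does C6-C1; each is double on the left-hand side. The varied group sits directly on one of the atoms whose bonds change: on C6, an alkene carbon on the left-hand side and a ring carbon on the right-hand side. Its atom attached to C6 is the carbonyl carbon in the formyl member and the sulfur in the methylsulfonyl member.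

Lower means more negative or less positive, and a lower member is named only where the two differ by more than 1.0 kcal/mol; both reaction energies are defined alike: the difference between the separate, relaxed molecules of the two sides, with the left-hand side subtracted; structures are not part of the comparison: reactants and products are those optimised at B3LYP-D3(BJ)/def2-SVP for both levels; neither the kind of energy nor the medium changes: each number is an electronic reaction energy in the gas phase.

Taken at M06-2X/def2-TZVP, the reaction energy is -24.9 kcal/mol in the formyl member's case and -29.5 kcal/mol in the methylsulfonyl member's: the methylsulfonyl member is lower in reaction energy by 4.6 kcal/mol.

The formyl member has a reaction energy of -28.1 kcal/mol at ωB97M-V/def2-TZVP, the methylsulfonyl member one of -33.0 kcal/mol: a difference of 4.9 kcal/mol, and the methylsulfonyl member lies lower.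

Run the methylsulfonyl member's reaction forwards and the formyl member's backwards, on paper: the energy of that exchange is the methylsulfonyl member's reaction energy less the formyl member's.

As the level changes, the formyl member's reaction energy shifts by -3.2 kcal/mol, the methylsulfonyl member's by -3.5 kcal/mol; with its sign, the difference is -4.6 kcal/mol before and -4.9 kcal/mol after the change, 0.3 kcal/mol apart.

From 758 reactions of this class 837 pairs were formed and counted: this change of level shifts a reaction energy by 3.3 kcal/mol and the difference within a pair by 0.2 kcal/mol, median sizes; in eight pairs out of ten the difference changes by at most 0.4 kcal/mol; of 538 pairs with a lower member at M06-2X/def2-TZVP, that member is still the lower at ωB97M-V/def2-TZVP in 514, the other one in none, and the call is too close in 24; the pairs counted for the class include this pair.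

In the case of one more pair from this class, the difference at M06-2X/def2-TZVP is kept as the estimate at ωB97M-V/def2-TZVP, with 0.4 kcal/mol either way covering eight cases out of ten; the lower member stays the lower in 514 of 538 pairs that can be ranked; single reaction energies are shifted at least twice as much, 3.3 kcal/mol against 0.2 kcal/mol in the median; what is measured is the change of level, not the error of either level.

The rule, applied to this pair, misses by 0.3 kcal/mol, within the 0.4 kcal/mol allowed; the ranking is the same both times: the methylsulfonyl member lies lower at M06-2X/def2-TZVP and at ωB97M-V/def2-TZVP.

How often such an estimate holds was counted on some computed cases of the class; for further cases it may hold less often.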